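`C[C:5]1(C)[C:7](=O)[O:3][C@H:6]1c1ccccc1F`

Which of C5-C6, O3-C7, C5-C7 and C6-O3 have to be made and which broken in `C[C:5]1(C)[C:7](=O)[O:3][C@H:6]1c1ccccc1F>>C[C:5](C)=[C:7]=O.Fc1ccccc1[CH:6]=[O:3]`? The step drawn here, read from left to right, is a [2+2] cycloreversion of a beta-lactone to a ketene and a carbonyl compound. You break two bonds, C5-C6 and O3-C7, and you make none between atoms that were apart in the reactant. And the other two? C5-C7 rises to a double bond, and C6-O3 rises to a double bond; each of these pairs of atoms is already joined by a single bond in the lactone.

Now read the reactant with those labels in mind. What is the ring? It has four members: C5 is joined to C7, C7 to O3, O3 to C6, and C6 back to C5. C7 is the carbonyl carbon of the lactone, and it carries a doubly bonded oxygen outside the ring. What sits at C5? Two methyl groups, and no hydrogen. C6 is the stereocentre as drawn: it bears one hydrogen and a benzene ring, and that ring has a fluorine on the carbon next to the one attached to C6. O3 is the ring oxygen and carries nothing else.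

What do you have on the right? Two separate molecules, and the ring is gone. In the ketene, `C[C:5](C)=[C:7]=O`, C5 bears its two methyl groups, and C7 stands between two double bonds, one to C5 and one to its oxygen. In the aldehyde, `[O:3]=[CH:6]c1ccccc1F`, C6 bears its hydrogen and the fluorinated benzene ring, and O3 is now the carbonyl oxygen.

Geometries from B3LYP-D3(BJ)/def2-SVP; on them electronic energies in the gas phase, barriers from the reactant at its lowest located minimum. This step's barrier is 53.0 kcal/mol at B3LYP-D3(BJ)/def2-SVP and 50.4 kcal/mol at B3LYP-D3(BJ)/def2-TZVP: it moves by -2.6 kcal/mol. The class's own record, 164 steps computed alike: a median move of -2.8 kcal/mol, eight of ten from -3.6 kcal/mol to -2.3 kcal/mol: this step lies inside that span. For a next step of this class computed alike: add the class's median to the barrier at B3LYP-D3(BJ)/def2-SVP and allow for 0.8 kcal/mol: in eight of ten or more of these steps the sum lay that near the barrier at B3LYP-D3(BJ)/def2-TZVP. On this step itself 53.0 kcal/mol with the median added gives 50.2 kcal/mol, 0.2 kcal/mol from the 50.4 kcal/mol at B3LYP-D3(BJ)/def2-TZVP: within that allowance; taken as it is, the barrier at B3LYP-D3(BJ)/def2-SVP misses that at B3LYP-D3(BJ)/def2-TZVP by 2.6 kcal/mol; this step is one of the 164 steps counted. B3LYP-D3(BJ)/def2-TZVP puts this step's barrier too low: on the same geometries ωB97M-V/def2-TZVP gives 61.3 kcal/mol.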